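`CCOC(=O)[N-:3]/[N+:1](C)=[N:7]/C.Cl[C:5]#[CH:9]>>CCOC(=O)[N:3]1[N:1](C)[N:7](C)[C:5](Cl)=[CH:9]1`

`C/[N:7]=[N+:1](\C)[N-:3]c1ccccc1.Cl[C:5]#[CH:9]>>C[N:7]1[N:1](C)[N:3](c2ccccc2)[CH:9]=[C:5]1Cl`

Read from left to right, both reactions drawn here are of one class: each is a 1,3-dipolar cycloaddition of an azimine to an alkyne.

Both reactions use the same alkyne, with chlorine on C5 and hydrogen on C9, and the same row of three nitrogens, N7, N1 and N3. A methyl group stands on N7 and another on N1. N1 bears the formal plus charge, N3 bears the formal minus charge, and N7-N1 is drawn as a double bond. In the ethoxycarbonyl member and the phenyl member alike, two bonds form: N7-C5 and N3-C9. The two ends of the nitrogen row are joined to the two alkyne carbons, so a ring closes. As drawn, nothing breaks: N7-N1 drops to a single bond and C5-C9 drops to a double bond. The one group that is changed sits on N3. The ethoxycarbonyl member has an ethyl ester there, joined through its carbonyl carbon, and the phenyl member has a benzene ring, joined through a ring carbon. N3 takes on a new bond, so the changed group stands directly on a reacting atom. Each product is an uncharged ring of five atoms, three nitrogens and two carbons, with the changed group still on N3.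

For either member a barrier is the height above the separated molecules; every barrier below is an electronic energy in the gas phase; no lower barrier is named where the two lie within 1.0 kcal/mol; no structure is optimised anew for either level: the geometries are those of B3LYP-D3(BJ)/def2-SVP. At B3LYP-D3(BJ)/def2-SVP, the ethoxycarbonyl member has a barrier of 4.8 kcal/mol and the phenyl member one of 11.4 kcal/mol, a gap of 6.6 kcal/mol with the ethoxycarbonyl member as the lower. At B3LYP-D3(BJ)/def2-TZVP the calculation gives 9.8 kcal/mol for the ethoxycarbonyl member and 15.4 kcal/mol for the phenyl member; the ethoxycarbonyl member's is the lower by 5.6 kcal/mol. Going from B3LYP-D3(BJ)/def2-SVP to B3LYP-D3(BJ)/def2-TZVP, the barrier of the ethoxycarbonyl member moves by +5.0 kcal/mol, that of the phenyl member by +4.0 kcal/mol; with its sign, as the phenyl member's barrier less the ethoxycarbonyl member's, the gap reads +6.6 kcal/mol and then +5.6 kcal/mol: a move of 1.0 kcal/mol. Among 532 counted pairs that 359 reactions of the class form, barriers move by 5.1 kcal/mol in the median, gaps by 0.6 kcal/mol, each taken without its sign; in eight of ten pairs the gap moves by 1.4 kcal/mol at most; of the 355 pairs whose gap is called at B3LYP-D3(BJ)/def2-SVP, the order at B3LYP-D3(BJ)/def2-TZVP is the same in 311, the reverse in none and too close to call in 44; this pair is one of those counted. When a further pair of the class is taken up, carry the gap over from B3LYP-D3(BJ)/def2-SVP to B3LYP-D3(BJ)/def2-TZVP unchanged and allow 1.4 kcal/mol, which covers eight cases of ten; against a gap's 0.6 kcal/mol, a barrier's own median move is 5.1 kcal/mol: twice as much or more; these numbers are on the change of level alone, not on how true either level is. The gap of this pair moves by 1.0 kcal/mol, which lies within the 1.4 kcal/mol that covers eight cases of ten; the order of the two holds, with the ethoxycarbonyl member the lower at B3LYP-D3(BJ)/def2-SVP as at B3LYP-D3(BJ)/def2-TZVP.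

How often such an estimate holds was counted on some computed cases of the class; for further cases it may hold less often.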